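On seeing the structures, the forecaster's eye would go at once to the three-nitrogen chain of the aryl azide and to the carbon-carbon double bond of the aldehyde. The reaction in question is `COc1ccc([N:5]=[N+:4]=[N-:6])cc1.O=C[CH:9]=[CH2:2]>>COc1ccc([N:5]2[N:4]=[N:6][C@H:9](C=O)[CH2:2]2)cc1`. The step drawn here, read from left to right, is a 1,3-dipolar cycloaddition of an azide to an alkene. Partner A is `COc1ccc([N:5]=[N+:4]=[N-:6])cc1`, which bears N4, N5 and N6, and partner B is `[CH2:2]=[CH:9]C=O`, which bears C2 and C9.

In partner A the aryl ring carries N5, N5 is joined to N4, and N4 is joined to the terminal N6, while a methoxy group stands para to N5 on the ring. In partner B the methylene end C2 is double-bonded to C9, and C9 carries the formyl group. N5-C2 and N6-C9 form, and a five-membered ring closes that holds N5, N4, N6, C9 and C2. C2-C9 drops to a single bond, and so does N5-N4.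

The forecaster reasoned that the methoxy group would push electron density into the azide and raise its filled orbital. It reasoned that the main interaction would then run from that orbital of partner A toward the empty orbital of partner B. The forecaster argued that the open terminus at C2 and a large orbital coefficient on N5 would bring these two atoms closer at the saddle point. The forecaster expected N6-C9 to stay the longer contact. The forecaster mistakenly judged that this pairing of atoms would run against the best match of the largest coefficients, when N5 with C2 is in fact that match, and on that premise it expected that the barrier would be raised. The transition state should be central on the path.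

In the calculation, the path runs in one stage. At the transition state the five reacting atoms form a ring, and the arrangement is s-cis: the carbonyl group on C9 has its oxygen on the same side of its bond to C9 as the double bond C2-C9. Bond lengths are the first question to put to this structure. The optimised saddle point has N5-C2 at 2.02 Å at the transition state. The forecast of 2.08 Å for N5-C2 proved 0.06 Å too long, which counts as a hit. The other new bond shows N6-C9 at 2.25 Å. The forecast of 2.32 Å for N6-C9 proved 0.07 Å too long, which counts as a hit. The closed ring stands at N5-C2 at 1.46 Å at the product end of the path and N6-C9 at 1.50 Å.

Turning to the frontier orbitals, the gap from the HOMO of partner B to the LUMO of partner A at B3LYP-D3(BJ)/def2-SVP, 6.2 eV, is larger than the gap from the HOMO of partner A to the LUMO of partner B at B3LYP-D3(BJ)/def2-SVP, 3.7 eV. Energies are given in enthalpy at PBE0-D3(BJ)/def2-TZVP//B3LYP-D3(BJ)/def2-SVP in the gas phase and a barrier is counted from the separated molecules, unless something else is named. The climb can be split between the partners and their contact. The electronic distortion energy of partner A at B3LYP-D3(BJ)/def2-SVP in the gas phase, 19.2 kcal/mol, is larger than that of partner B, 7.4 kcal/mol. The 19.2 kcal/mol of electronic energy to distort partner A, the 7.4 kcal/mol of electronic energy to distort partner B and the electronic interaction energy of -16.2 kcal/mol between them add up to the barrier of 10.4 kcal/mol in electronic energy above the separated molecules at B3LYP-D3(BJ)/def2-SVP in the gas phase. The step as a whole has a reaction energy of -25.0 kcal/mol between the separate, relaxed molecules of the two sides, in enthalpy at PBE0-D3(BJ)/def2-TZVP//B3LYP-D3(BJ)/def2-SVP in the gas phase. The climb comes out as a 13.8 kcal/mol barrier above the separated molecules, in enthalpy at PBE0-D3(BJ)/def2-TZVP//B3LYP-D3(BJ)/def2-SVP in the gas phase. The blind forecast of 22.0 kcal/mol for the barrier in enthalpy above the separated molecules at PBE0-D3(BJ)/def2-TZVP//B3LYP-D3(BJ)/def2-SVP in the gas phase proved 8.2 kcal/mol too high.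

How far have the bonds come at the saddle point? By bond order is meant the Wiberg bond order in the IAO basis, by charge the IAO charge, at B3LYP-D3(BJ)/def2-SVP. The new bonds show an N5-C2 bond order of 0.40 at the transition state and an N6-C9 bond order of 0.30. Beside these stand an N5-N4 bond order of 1.39, a C2-C9 bond order of 1.47 and an N4-N6 bond order of 2.13. Between the molecules, partner A has given up 0.05 e of charge at the transition state, and partner B has taken up 0.05 e of charge at the transition state. The structure has a synchronicity of 0.86 at the transition state. Measured along the path, N5-C2 stands at 41% of its change in bond order at the transition state, and N6-C9 stands at 31% of its change in bond order. The two forming bonds have made 36% of their change in bond order on average. The blind forecast that the transition state would be central does not hold: the saddle point is early.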